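Student: How high is the barrier of this step, and how far along are the new bonds at its transition state?

Tutor: Let us begin with what the forecaster could see, and what it could not. It saw no number of the calculation: no energy and no length. It had the drawn structures, the bonds that change, the level and the medium. Here is the reaction as drawn: `C/[N+:1]([CH2-:7])=[CH:9]/C.CC(=O)O[CH:4]=[CH2:8]>>CC(=O)O[C@H:4]1[CH2:7][N:1](C)[C@H:9](C)[CH2:8]1`. As drawn, from left to right, this step is a 1,3-dipolar cycloaddition of an azomethine ylide to an alkene. Here partner A is `[CH2-:7]/[N+:1](C)=[CH:9]\C`, which bears N1, C7 and C9, and partner B is `[CH2:8]=[CH:4]OC(C)=O`, which bears C4 and C8.

Read the drawing slowly with me. N1 carries a methyl group and a formal positive charge, and it is bonded to C7 and C9. C7 is a methylene end with a formal negative charge, and C9 carries a methyl group. In the other molecule, C4 carries the acetoxy group and C8 is the methylene end of the double bond. Two bonds form, C7-C4 and C9-C8. As drawn, C9-N1 drops to a single bond, and C8-C4 drops to a single bond. Walk round the product and you meet N1, C7, C4, C8 and C9, then N1 again, which makes a ring of five atoms.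

Now follow the forecaster's reasoning from those structures. The forecaster reasoned that C7, the unsubstituted end, would be the more exposed and more nucleophilic end of the ylide. It reasoned that C4, the carbon bearing oxygen, would accept electron density best. So the forecaster expected C7-C4 to be clearly the shorter bond at the transition state and C9-C8 to be noticeably longer. The forecaster assumed that an ylide lacking stabilising acceptor groups would be a very reactive dipole. It thought that this reactivity would set the height of the barrier. It also reasoned that two strong new bonds would replace weak pi bonds and that the separated charges would be neutralised. The forecaster concluded that the step would be strongly exothermic and that the transition state would come early.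

Now let us turn to the computed path, one question at a time. Its overall form comes first: the path runs in one stage. The reacting atoms at its transition state form a ring of five atoms, in the endo arrangement, with acetoxy as the reference group.

The optimised transition state has C9-C8 measuring 2.46 Å at the transition state. The forecast of 2.48 Å for C9-C8 proved 0.02 Å too long, which counts as a hit. The same structure has C7-C4 measuring 2.44 Å. The forecast of 2.22 Å for C7-C4 proved 0.22 Å too short. Set side by side, C9-C8 at the transition state, 2.46 Å, and C7-C4, 2.44 Å, are about the same. In the finished ring the calculation has C9-C8 measuring 1.53 Å at the product end of the path and C7-C4 measuring 1.54 Å.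

Lengths are one measure, and the bonding between the atoms is another. Bond orders are Wiberg bond orders in the IAO basis and charges are IAO charges, at B3LYP-D3(BJ)/def2-SVP. The two new bonds show a C9-C8 bond order of 0.26 at the transition state and a C7-C4 bond order of 0.27. The bonds of the two partners show a C9-N1 bond order of 1.32, a C8-C4 bond order of 1.63 and a C7-N1 bond order of 1.31. C9-C8 stands at 24% of its change in bond order, and C7-C4 stands at 25% of its change in bond order. C7-C4 and C9-C8 are about equally far along at the transition state, with a synchronicity of 0.99 at the transition state. On average the two forming bonds stand at 24% of their change in bond order at the transition state. The blind forecast that the transition state would be early holds: this is an early transition state.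

That leaves the energies, which we have saved for the end. For these, unless something else is named, an energy here is an electronic energy at ωB97M-V/def2-TZVP on geometries from B3LYP-D3(BJ)/def2-SVP in the gas phase and a barrier is counted from the separated molecules. Across the whole step the calculation gives a -73.6 kcal/mol reaction energy in electronic energy between the separate, relaxed molecules of the two sides at ωB97M-V/def2-TZVP//B3LYP-D3(BJ)/def2-SVP in the gas phase. Reshaping the partners has its price: the electronic distortion energy of partner A at B3LYP-D3(BJ)/def2-SVP in the gas phase, 8.3 kcal/mol, is larger than that of partner B, 5.5 kcal/mol. Against that price stands an electronic interaction energy of -16.7 kcal/mol between the two distorted partners at the transition state at B3LYP-D3(BJ)/def2-SVP in the gas phase. The frontier orbitals of the two partners come next: the gap from the HOMO of partner A to the LUMO of partner B at B3LYP-D3(BJ)/def2-SVP, 3.6 eV, is smaller than the gap from the HOMO of partner B to the LUMO of partner A at B3LYP-D3(BJ)/def2-SVP, 7.2 eV. The path then shows a barrier of 5.9 kcal/mol in electronic energy above the complex of the two partners at ωB97M-V/def2-TZVP//B3LYP-D3(BJ)/def2-SVP in the gas phase. Last comes a barrier of 0.8 kcal/mol in electronic energy above the separated molecules at ωB97M-V/def2-TZVP//B3LYP-D3(BJ)/def2-SVP in the gas phase. The blind forecast of 11.0 kcal/mol for the barrier in electronic energy above the separated molecules at ωB97M-V/def2-TZVP//B3LYP-D3(BJ)/def2-SVP in the gas phase proved 10.2 kcal/mol too high.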